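In `[CH2:8]=[N+:6]=[N-:3].CO/[CH:2]=[CH:9]/C>>CO[C@@H:2]1[CH2:8][N:6]=[N:3][C@H:9]1C`, C8-C2 and N3-C9 are the two new bonds to be made, while C8-N6 drops to a single bond and C2-C9 drops to a single bond. As drawn, from left to right, this step is a 1,3-dipolar cycloaddition of a diazo compound to an alkene. The diazo partner, `[CH2:8]=[N+:6]=[N-:3]`, is diazomethane: a chain of three heavy atoms, with C8 as a methylene end carrying two hydrogens, N6 in the middle with the formal positive charge, and N3 at the other end with the formal negative charge. The alkene, `C/[CH:9]=[CH:2]/OC`, has one hydrogen on each of its two doubly bonded carbons. C2 also bears the methoxy group through its oxygen, C9 bears a methyl group, and these two groups are drawn trans across C2-C9. The drawing joins the methylene end C8 to the methoxy-bearing carbon C2, and the terminal nitrogen N3 to the methyl-bearing carbon C9. N6-N3 is drawn as a double bond on both sides of the arrow, and the drawing alone shows no change there. At the saddle point the reacting atoms C8, N6, N3, C9 and C2 form a ring of five atoms. The product, `CO[C@@H:2]1[CH2:8][N:6]=[N:3][C@H:9]1C`, is neutral, with the formal charges of the diazo partner gone: its new ring has C8 as a ring methylene, and C2 and C9 as ring carbons that keep their methoxy and methyl groups, each drawn with a defined configuration. The geometries come from B3LYP-D3(BJ)/def2-SVP; the barriers, electronic energies in the gas phase, count from the separated molecules. This step's barrier is 24.9 kcal/mol at B3LYP/def2-SVP and 18.2 kcal/mol at B3LYP-D3(BJ)/def2-SVP: it moves by -6.7 kcal/mol. In its class, 633 steps computed alike, the same change comes to -8.4 kcal/mol in the median and to between -10.2 kcal/mol and -6.8 kcal/mol in eight of ten: this step lies over the upper end of that span. What to allow for on a next step of this class computed alike: 1.8 kcal/mol around the barrier at B3LYP/def2-SVP with the class's median added, as in eight of ten or more of these steps. For this step the sum is 16.5 kcal/mol and the barrier at B3LYP-D3(BJ)/def2-SVP 18.2 kcal/mol: 1.7 kcal/mol apart, within the allowance.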